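An isopropyl group and a methyl group sit next to one of the reacting carbons in `CC(C)[C:2]1=[CH:11][CH2:3][CH:9]=[C:6](C)[CH2:7]1>>CC(C)[c:2]1[cH:11][cH:3][cH:9][c:6](C)[cH:7]1.[H][H]`.

The step drawn here, read from left to right, is a loss of dihydrogen from a cyclohexa-1,4-diene to an arene.

What does the reactant look like? It is a six-membered carbon ring made up of C2, C11, C3, C9, C6 and C7, with double bonds drawn at C2-C11 and C9-C6. C3 and C7 are its methylene carbons, and two ring atoms lie between them along either path round the ring.

What sits at the reacting carbons? C3 carries H3 and a second hydrogen, and its ring neighbours C11 and C9 each bear one hydrogen. C7 carries H7 and a second hydrogen. Its ring neighbours are C2, which bears the isopropyl group, and C6, which bears the methyl group.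

Which bonds change? The H3-C3 bond breaks, the C7-H7 bond breaks, and the H3-H7 bond forms to give dihydrogen. C3 and C7 each end with one hydrogen.

What becomes of the ring? C3-C9, C3-C11, C6-C7 and C7-C2 gain double-bond character, and the product ring is the arene.

Every barrier here is an electronic energy at B3LYP-D3(BJ)/def2-SVP; every barrier is taken from the reactant at its lowest located minimum; the structures are the gas-phase ones throughout, and a solvent model is laid on them in single-point calculations.

This step has a barrier of 46.2 kcal/mol in the gas phase and one of 45.9 kcal/mol in a conductor-like polarizable continuum model of toluene: a change of -0.3 kcal/mol.

In the class as counted, 117 steps, the barrier shifts by a median of -0.2 kcal/mol, in eight of ten steps by -0.3 kcal/mol to -0.1 kcal/mol; this step, itself counted, lies at the lower edge of that span.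

As for a further step of this class, the barrier in the gas phase less 0.2 kcal/mol serves as the estimate of the one in the conductor-like model of toluene, plus or minus 0.1 kcal/mol, the span's greatest distance from the median; the margin takes up the spread of the shift: how near a continuum model comes to a real solvent is another matter.

Taking this step as the case, 46.2 kcal/mol less 0.2 kcal/mol is 46.0 kcal/mol; the barrier computed in the conductor-like model of toluene is 45.9 kcal/mol; the gap, 0.1 kcal/mol, lies inside the margin; the barrier in the gas phase, left as it is, lies 0.3 kcal/mol from the value computed in the conductor-like model of toluene.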